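Here is the step as drawn: `C[N:7]=[N+:9]=[N-:4].c1cc(C[C:8]#[CH:6])co1>>C[n:7]1[n:9][n:4][cH:6][c:8]1Cc1ccoc1`. On the left stand two molecules. The azide chain runs N7, N9, N4. N7 carries a methyl group. N9 sits in the middle with a formal plus charge. N4 stands at the terminus with a formal minus charge and carries no substituent. The partner has a triple bond between C8 and C6. C6 is the terminal carbon and carries one hydrogen. C8 carries a methylene group, and that methylene links it to a furan ring. The furan ring takes no part in the drawn bond changes.

As drawn, from left to right, this step is a 1,3-dipolar cycloaddition of an azide to an alkyne.

Now I match the ends. The methyl-bearing N7 meets C8, the carbon with the methylene group. N4 meets C6, the carbon with the hydrogen. Two bonds must form: N7-C8 and N4-C6. The product as drawn holds a new ring of five atoms. N7, N9, N4, C6 and C8 make it up. N7-N9, N9-N4 and C8-C6 lie inside it. The methyl group stays on N7, the methylene group stays on C8, and the hydrogen stays on C6. The formal charges of the azide chain are gone from the drawing on the right.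

That settles the drawing. Now I want numbers, and I fix what they mean. The level is B3LYP-D3(BJ)/def2-SVP in the gas phase, the energies are given in electronic energy and a barrier is counted from the complex of the two partners, unless something else is named. Bond orders are Wiberg bond orders in the IAO basis.

I begin with the two gaps, N7-C8 and N4-C6, at the start of the stretch. 1% of the way along the stretch of the path in which the bonds change, the electronic energy at B3LYP-D3(BJ)/def2-SVP in the gas phase lies 11.9 kcal/mol above the complex of the two partners; N7-C8 measures 2.49 Å (bond order 0.07), N4-C6 measures 2.49 Å (0.07).

Where does the transition state lie? The transition state comes at 30% of the stretch of the path in which the bonds change.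

How high is the barrier? The calculation gives a barrier that comes to 19.1 kcal/mol in electronic energy above the complex of the two partners at B3LYP-D3(BJ)/def2-SVP in the gas phase. Right beside it stands a barrier that comes to 23.8 kcal/mol in electronic energy above the complex of the two partners at ωB97M-V/def2-TZVP//B3LYP-D3(BJ)/def2-SVP in the gas phase.

How far have the two forming bonds changed by then? The two forming bonds have made 22% of their change in bond order at the transition state, on average: by that measure (under 40% early, over 60% late) it is early; where it lies on the way, in per cent of the stretch, is another measure. Along the path the bonds change in one stage.

I return to N7-C8 and N4-C6. 100% of the way along the stretch of the path in which the bonds change, the electronic energy at B3LYP-D3(BJ)/def2-SVP in the gas phase lies 59.0 kcal/mol below the complex of the two partners; N7-C8 measures 1.46 Å (bond order 1.17), N4-C6 measures 1.39 Å (1.30).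

From the point at 100% of that stretch the energy has 10.8 kcal/mol yet to fall to the minimum at the product end of the path. I close on a reaction energy of -69.8 kcal/mol in electronic energy between the minima at the two ends of the path at B3LYP-D3(BJ)/def2-SVP in the gas phase.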